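`C1CC[S:4]CC1.C=CC[CH2:9][Cl:5]`

Look first at what sits around the two reacting atoms. S4 is the sulfur of a six-membered ring, and it has a ring carbon on either side. C9 is a methylene carbon that carries Cl5, its other neighbour is a second methylene, and the vinyl group stands on that second methylene. Here is the step as drawn: `C1CC[S:4]CC1.C=CC[CH2:9][Cl:5]>>C=CC[CH2:9][S+:4]1CCCCC1.[Cl-:5]`. The step drawn here, read from left to right, is a bimolecular alkylation of a sulfide by an alkyl halide to a sulfonium salt. You can read off the drawing that S4-C9 forms and C9-Cl5 breaks, with Cl5 leaving as the chloride anion and S4 carrying a positive charge in its ring.

What would you reckon from these structures alone? The forecaster expected S4 to attack C9 from the side opposite Cl5. It reasoned that the vinyl group would behave as a plain alkyl substituent. It reasoned that the two bond changes would be strongly coupled, and it expected one smooth stage through a single transition state with no intermediate. The forecaster argued that a neutral nucleophile would create the charges only during the step, and it concluded that the transition state would be central. It expected C9-Cl5 to change before S4-C9. The forecaster judged the height of the barrier from a neutral sulfide, a primary alkyl chloride and a polar medium, and it guessed one figure above the complex of the two partners.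

Now let us walk the path from the reactant end. What follows is electronic energy at B3LYP-D3(BJ)/ma-def2-SVP (with p functions on hydrogen) in a conductor-like polarizable continuum model of acetonitrile wherever nothing else is named, with each barrier counted from the complex of the two partners; the geometries were optimised in that medium too. The charges are IAO charges and the bond orders are of Wiberg's kind, in the IAO basis. Hold S4-C9 and C9-Cl5 in view: at 23% of the stretch of the path in which the bonds change the electronic energy at B3LYP-D3(BJ)/ma-def2-SVP (with p functions on hydrogen) in a conductor-like polarizable continuum model of acetonitrile is 12.8 kcal/mol above the complex of the two partners, with S4-C9 at 2.78 Å (bond order 0.14), C9-Cl5 at 2.17 Å (0.69).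

Where does the transition state lie? The transition state comes at 46% of the stretch of the path in which the bonds change. As for its position by bond order, the blind forecast that the transition state would be central holds: the two forming and breaking bonds have made 47% of their change in bond order at the transition state, on average: by that measure (under 40% early, over 60% late) it is central; where it lies on the way, in per cent of the stretch, is another measure.

How high is the climb? The calculation arrives at a barrier of 24.7 kcal/mol in electronic energy above the complex of the two partners at ωB97M-V/def2-TZVP//B3LYP-D3(BJ)/ma-def2-SVP (with p functions on hydrogen) in a conductor-like polarizable continuum model of acetonitrile. The path itself carries a barrier of 16.5 kcal/mol in electronic energy above the complex of the two partners at B3LYP-D3(BJ)/ma-def2-SVP (with p functions on hydrogen) in a conductor-like polarizable continuum model of acetonitrile. The blind forecast of 24.0 kcal/mol for the barrier in electronic energy above the complex of the two partners at B3LYP-D3(BJ)/ma-def2-SVP (with p functions on hydrogen) in a conductor-like polarizable continuum model of acetonitrile lies 7.5 kcal/mol over the calculated value.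

Now the sequence. The blind forecast that C9-Cl5 would change before S4-C9 along the path has the numbers leaning in its favour: the bond orders put C9-Cl5 ahead, though the lead is not large enough on every measure for a firm call.

And the shape of the whole path? The forecast that the path would run in one stage holds: the path runs in one stage.

Next, keep your eye on C9, the carbon between S4 and Cl5: at 74% of the stretch of the path in which the bonds change the electronic energy at B3LYP-D3(BJ)/ma-def2-SVP (with p functions on hydrogen) in a conductor-like polarizable continuum model of acetonitrile is 10.9 kcal/mol above the complex of the two partners, with S4-C9 at 2.27 Å (bond order 0.68), C9-Cl5 at 2.69 Å (0.14).

The point at 74% of that stretch is not the path's end: its energy stands 20.7 kcal/mol above the minimum at the product end of the path. The calculation gives a reaction energy of -9.8 kcal/mol in electronic energy between the minima at the two ends of the path at B3LYP-D3(BJ)/ma-def2-SVP (with p functions on hydrogen) in a conductor-like polarizable continuum model of acetonitrile.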